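The ring of atoms in which the bonds change takes shape between two molecules: `Cl[C:7]#[N+:4][N-:9]c1ccccc1.Fc1cccc([C:3]#[CH:1])c1>>Fc1cccc(-[c:3]2[n:9](-c3ccccc3)[n:4][c:7](Cl)[cH:1]2)c1`. The step drawn here, read from left to right, is a 1,3-dipolar cycloaddition of a nitrile imine to an alkyne.

The first molecule, `Cl[C:7]#[N+:4][N-:9]c1ccccc1`, has its reacting part in a chain of three atoms, C7, N4 and N9. C7 carries a chlorine atom and is joined to N4 by a triple bond. N4 bears the formal positive charge, while N9 bears the formal negative charge and carries a phenyl group. The second molecule, `[CH:1]#[C:3]c1cccc(F)c1`, is a terminal alkyne with a triple bond between C1 and C3. C1 carries a hydrogen atom, and C3 carries a benzene ring with a fluorine atom in the meta position.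

The two ends of the alkyne differ, and the drawing pairs each with a particular end of the chain. Two bonds form: C7-C1 joins the chlorine-bearing carbon to the hydrogen-bearing alkyne carbon, and N9-C3 joins the phenyl-bearing nitrogen to the aryl-bearing alkyne carbon. N4 takes on no new partner. The product, `Fc1cccc(-[c:3]2[cH:1][c:7](Cl)[n:4][n:9]2-c2ccccc2)c1`, is a pyrazole, a five-membered ring with two adjacent nitrogen atoms. Both triple bonds of the starting molecules are gone: C7-N4 and C1-C3 are drawn as bonds of this ring. The formal charges on N4 and N9 are gone as well, and the product is one neutral molecule.

A reaction energy here is the product side's energy less the reactant side's, taken between the separate, relaxed molecules of the two sides; the class is one in which two molecules become one; geometries, harmonic frequencies and energies are all computed at B3LYP-D3(BJ)/def2-SVP in the gas phase; 298.15 K, every species an ideal gas at 1 atm. In electronic energy the reaction energy is -111.8 kcal/mol, in free energy -92.2 kcal/mol: this step's correction comes to +19.6 kcal/mol. +15.5 kcal/mol is the entropy term by itself: two freely moving molecules have become one, which trades translation and rotation for vibration; the remaining +4.1 kcal/mol of the correction comes from zero-point energy and thermal enthalpy. Whatever the class, over 22,021 computed steps in which two molecules become one, the largest with 28 non-hydrogen atoms, the corrections centre on a median of +18.1 kcal/mol, with four in five between +16.1 kcal/mol and +19.7 kcal/mol; for a step whose class is not counted, that gives: electronic reaction energy plus 18.1 kcal/mol, margin 2.0 kcal/mol. That margin comes from the classes counted, most of them cycloadditions, and does not hold for every class: many steps that join two molecules add only about 15 kcal/mol. Set apart as this class, 384 counted steps show a median correction of +20.0 kcal/mol, with +18.5 kcal/mol to +21.5 kcal/mol for four in five; this step lies inside that range. The reaction energy in free energy of a further step of this class is estimated by its electronic reaction energy plus 20.0 kcal/mol, the margin being 1.5 kcal/mol, that range's farthest reach from its median; a margin here is on the correction alone, not on the reaction energy's own accuracy. The coarser rule, worked on this step, gives -93.7 kcal/mol where the calculation has -92.2 kcal/mol: 1.5 kcal/mol apart, inside the coarser rule's margin of 2.0 kcal/mol. With the class known, -111.8 kcal/mol plus 20.0 kcal/mol comes to -91.8 kcal/mol, which leaves 0.4 kcal/mol to the computed -92.2 kcal/mol, inside the class's margin of 1.5 kcal/mol; the nearer estimate is the class's.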